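In `CC(C)O[C:6]1=[CH:5]CCC[C@@H:3]1[N:2]=[N+:4]=[N-:7]>>CC(C)O[C:6]1=[CH:3]CCC[C@H:5]1[N:7]=[N+:4]=[N-:2]` the bonds to be made and broken are N7-C5, which forms, and N2-C3, which breaks.

The step drawn here, read from left to right, is a [3,3]-sigmatropic shift of an allylic azide (Winstein rearrangement). The two sides of this step are mirror images of one molecule, which a drawing without stereo marks does not show: the step is degenerate.

The reactant is a cyclohexene whose ring double bond joins C6 and C5. C6 carries the oxygen of an isopropoxy group and is joined to C3 by a single bond, while C5 carries one hydrogen. C3 is the stereocentre of the reactant: it carries one hydrogen and the azide group, bound through N2. The azide chain runs on through the central N4, with its formal positive charge, to the terminal N7, with its formal negative charge. Three methylene groups link C5 to C3 and complete the six-membered ring.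

In the product, C5 is the stereocentre: it carries one hydrogen and the azide group, now bound through N7, and N2 is the terminal atom with the formal negative charge. C6-C5 drops to a single bond, and C3-C6 rises to a double bond.

Both barriers count from the reactant at its lowest located minimum, at B3LYP-D3(BJ)/def2-SVP in the gas phase, with geometries and harmonic frequencies of that level; in this class one molecule passes through the saddle point. Zero-point energy is what a molecule's vibrations keep at absolute zero; a barrier takes in its change from starting point to saddle point. This step shows 27.1 kcal/mol as electronic barrier and 25.9 kcal/mol with zero-point energy, hence a correction of -1.2 kcal/mol. The median of the corrections over 141 counted steps of this class is -1.3 kcal/mol; between -1.6 kcal/mol and -1.1 kcal/mol lie four of five; the step told here lies inside that range. With only the electronic barrier of a further step in hand: take off 1.3 kcal/mol, keep 0.3 kcal/mol as margin; at least four of five counted steps lay inside. The rule's answer for this step is 25.8 kcal/mol, the calculated barrier 25.9 kcal/mol; they part by 0.1 kcal/mol: inside the margin.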